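Question: how far along its path does the saddle point of this step lie, and where does that place the step among its like?

At the reactant end of the path, before any bond has started to change, the step as drawn is `CO[C:1]1=[CH:5][C@@:4]2(C(F)(F)F)[C:6](=O)[O:9][C@@H:7]1[CH:2]=[CH:10]2>>O=[C:6]=[O:9].CO[c:1]1[cH:7][cH:2][cH:10][c:4](C(F)(F)F)[cH:5]1`. As drawn, from left to right, this step is a retro-Diels-Alder loss of carbon dioxide from the bicyclic adduct of a 2-pyrone and an alkyne.

The reactant, `CO[C:1]1=[CH:5][C@:4]2(C(F)(F)F)[CH:10]=[CH:2][C@H:7]1[O:9][C:6]2=O`, has two bridgeheads, C4 and C7, and three bridges join them. One bridge runs through C5 and C1, which share a double bond. A second runs through C10 and C2, which share a double bond as well. The third runs through C6 and O9: C6 is a carbonyl carbon, O9 is the single-bonded oxygen of an ester, and this ester group spans the two bridgeheads with C6 on C4 and O9 on C7. Any two bridges close a six-membered ring with the bridgeheads, so the molecule holds three such rings.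

Now the groups at the atoms that react. C4 bears the trifluoromethyl group and no hydrogen. C7 bears one hydrogen. C1, next to C7, bears the methoxy group. C2, also next to C7, bears one hydrogen, and so do C5 and C10, the two alkene neighbours of C4. C5 therefore stands between the carbon with the trifluoromethyl group and the carbon with the methoxy group.

Two bonds break, C4-C6 and C7-O9, and no new bond forms between atoms that were apart. The third bridge leaves as one unit with its carbonyl oxygen: this is carbon dioxide, `O=[C:6]=[O:9]`, and in it O9-C6 rises to a double bond. The six carbons left behind, in the order C1, C7, C2, C10, C4, C5, make up the benzene ring of `CO[c:1]1[cH:7][cH:2][cH:10][c:4](C(F)(F)F)[cH:5]1`. C4-C10, C4-C5, C2-C7 and C7-C1 gain double-bond character. The drawn double bonds C5-C1 and C10-C2 are ring bonds of that same benzene ring in the product. The methoxy group stays on C1 and the trifluoromethyl group stays on C4, with C5 between them.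

Energies are electronic, at B3LYP-D3(BJ)/def2-SVP in the gas phase, counted from the minimum at the reactant end of the path; how far a bond has come means the share made of its change in Wiberg bond order between the path's two ends. 16.6 kcal/mol is the barrier, -54.2 kcal/mol the reaction energy. The saddle point in numbers: C4-C6 1.79 Å (bond order 0.61) and C7-O9 1.92 Å (bond order 0.45). There the two breaking bonds have come 40% of their way on the mean; in its class, 372 steps computed alike, the median is 39% and eight of ten lie between 36% and 41%: this step lies at the upper edge of that span, within a point of its end. Up to a reaction energy of -53.4 kcal/mol, their median, these steps make up the more downhill half, with saddle points at a median of 39%; the other half at 39%: within a point of each other: in this class the two halves do not part; this step is of the more downhill half. Three classes computed alike, in the order of their median reaction energies, each with that median and with the median of how far the bonds have come at its saddle points: this step's class, 372 steps: -53.4 kcal/mol, 39%; a Diels-Alder reaction of a 2-pyrone with an alkyne, 375 steps: -32.2 kcal/mol, 33%; a [3,3]-sigmatropic shift of an allylic azide (Winstein rearrangement), 72 steps: +3.5 kcal/mol, 52%. Of every 100 steps of this step's class 0 have the bond in C4-C6's place further along at the saddle point, 83 the one in C7-O9's place, and in 17 the two are level or no call can be made; in this step C7-O9 is the further along. A next step of this step's class has 3 points to allow for around the class's median: eight of ten or more of its steps keep within that.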